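Study notes on one step, starting from what the forecaster had in hand. It saw the structures, the bonds that change, the level, the medium and the question asked. It saw no number of the calculation, so everything in its forecast had to come from the drawing. The drawing is this: `C[S@:4](=[O:3])[C:1]1([CH3:7])CCC1>>C[S:4][OH:3].C1C[C:1](=[CH2:7])C1`.

As drawn, from left to right, this step is a sulfoxide syn elimination.

Reading the left side: S4 carries a methyl group, O3 and the ring carbon C1. The carbon ring of the reactant has four atoms. C1 also bears the methyl carbon C7, and H7 is one of the hydrogens on C7. Reading the right side: the former H7 now stands on O3, S4 keeps O3 and its methyl group, and C1 and C7 share the double bond of an alkene on the ring. As drawn, H7-O3 forms, H7-C7 and C1-S4 break, C7-C1 rises to a double bond, and S4-O3 drops to a single bond.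

The forecaster's route to a barrier ran through the substituents. The forecaster reasoned that the carbon-sulfur bond at the quaternary C1 would be weak and easy to cleave. It reasoned that this should help the barrier. The forecaster argued that H7 came from a methyl group and that this would push the barrier up. It expected the new exocyclic double bond on the four-membered ring to push the same way. The forecaster concluded that these upward pushes would leave the barrier somewhat raised.

For the geometry, H7 should sit between C7 and O3 with both bonds partial. The forecaster expected H7-C7 to be stretched well beyond its normal length. It expected H7-O3 to be still noticeably longer than in the product. The forecaster pictured the hydrogen in mid-transfer with the carbon-sulfur bond largely gone. The forecaster concluded that the transition state would be central, neither early nor late.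

Now the calculation, beginning with the bond that gives up H7. The optimised reactant has H7-C7 measuring 1.10 Å at the reactant end of the path, and the saddle point has H7-C7 measuring 1.32 Å at the transition state. The forecast of 1.35 Å for H7-C7 proved 0.03 Å too long, which counts as a hit.

On the oxygen side, the optimised product has H7-O3 measuring 0.98 Å at the product end of the path, and the saddle point has H7-O3 measuring 1.30 Å at the transition state. The forecast of 1.27 Å for H7-O3 proved 0.03 Å too short, which counts as a hit.

The carbon-sulfur bond appears with C1-S4 measuring 1.87 Å at the reactant end of the path and C1-S4 measuring 2.52 Å at the transition state.

Lengths alone leave the electronic side open, so bond orders come in here. By bond order is meant the Wiberg bond order in the IAO basis, by charge the IAO charge, at B3LYP-D3(BJ)/def2-SVP. The saddle point carries H7-C7 with a bond order of 0.50 at the transition state and H7-O3 with a bond order of 0.39. Beside these stand C1-S4 with a bond order of 0.34 and C7-C1 with a bond order of 1.36.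

How far has each bond come? H7-C7 stands at 49% of its change in bond order. H7-O3 stands at 48% of its change in bond order. C1-S4 stands at 58% of its change in bond order. Over all three, the three forming and breaking bonds have made 52% of their change in bond order on average. Concerning the look of the saddle point, the blind forecast that the transition state would be central holds: this is a central transition state.

The path has a single stage. Along the path H7-C7 and H7-O3 change together, and at the transition state, H7-C7 and H7-O3 are about equally far along.

What moves at the saddle point? The structure has a single imaginary frequency of 1027i cm-1. Of the stretching of the three forming and breaking bonds in the imaginary mode, H7-O3 makes up 53%. Of the stretching of the three forming and breaking bonds in the imaginary mode, H7-C7 makes up 46%. Of the stretching of the three forming and breaking bonds in the imaginary mode, C1-S4 makes up 1%.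

A look at the sulfur-oxygen pair: its charges open with S4 with a charge of 1.02 e at the reactant end of the path and O3 with a charge of -0.88 e. Beside them come S4 with a charge of 0.58 e at the transition state and O3 with a charge of -0.70 e.

Energies remain. Here the level is M06-2X/def2-TZVP//B3LYP-D3(BJ)/def2-SVP in the gas phase, energies are told in electronic energy and a barrier is measured from the reactant at its lowest located minimum, save where something else is named. For the overall step the calculation gives a 21.7 kcal/mol reaction energy between the separate, relaxed molecules of the two sides, in electronic energy at M06-2X/def2-TZVP//B3LYP-D3(BJ)/def2-SVP in the gas phase.

Then the height of the climb. On the geometries optimised at B3LYP-D3(BJ)/def2-SVP, the saddle point's and those of the minima on both sides, the barrier in electronic energy above the reactant at its lowest located minimum in the gas phase comes to 26.7 kcal/mol at B3LYP-D3(BJ)/def2-SVP, 33.1 kcal/mol at M06-2X/6-311+G(d,p), 34.8 kcal/mol at M06-2X/6-31G(d), 32.0 kcal/mol at ωB97X-D/def2-SVP and 37.6 kcal/mol at M06-2X/def2-TZVP. The blind forecast of 30.0 kcal/mol for the barrier in electronic energy above the reactant at its lowest located minimum at M06-2X/def2-TZVP//B3LYP-D3(BJ)/def2-SVP in the gas phase proved 7.6 kcal/mol too low.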